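How near does a radical carbon on a thiazole ring have to come to its own allyl group at the transition state, and how high is the climb to reach that point? Let us put the step on the board: `NC1SC[C@@H]2C[C@H](C)OC[C@]2(c2sc([c:5]n2)N(C[CH:4]=[CH2:8])C(=O)c2ccc(OC(F)F)cn2)N=1>>c12N(C(c3ncc(OC(F)F)cc3)=O)C[C@@H:4]([c:5]2nc(s1)[C@]12CO[C@@H](C)C[C@H]1CSC(N)=N2)[CH2:8]`

The step is a closure of a five-membered ring by an aryl radical onto an allyl group.

Now we read the drawing. C5 is the ring carbon with the open valence. It is bonded to the ring nitrogen and to the ring carbon that carries the amide nitrogen. That amide nitrogen also bears the pyridine carbonyl group, with the difluoromethoxy group on the pyridine, and the allyl group. A methylene joins the amide nitrogen to C4, the inner alkene carbon, and C8 is the terminal alkene carbon. One bond forms, C4-C5. C8-C4 drops to a single bond, and nothing breaks. In the product, the unpaired electron sits on C8, a methylene outside the new ring.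

So we ask two things of the geometry. How long is the forming bond at the saddle point, and what has become of the alkene there? The reactant has C8-C4 of length 1.32 Å in the path's first minimum. The saddle point shows C4-C5 measuring 2.24 Å in the transition structure and C8-C4 measuring 1.35 Å in the transition structure. In the product we find C4-C5 at 1.52 Å at the product end of the path and C8-C4 measuring 1.49 Å at the product end.

Now we turn to the energies, and one convention applies: gas-phase electronic energy is meant, counted from the path's first minimum. The energies and geometries were obtained with a neural network potential, OrbMol v2.

How high is the climb, then? The computation finds a barrier of 8.5 kcal/mol. And where does the step come out? Here we have a -26.6 kcal/mol reaction energy between the two end minima. The path was traced from a single starting conformer. The potential was built to copy ωB97M-V in def2-TZVPD.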